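One ketene, `CC(=[C:1]=[O:7])C(C)C`, has C1 bonded to O7 and to a carbon that carries a methyl group and an isopropyl group. The other ketene, `CO[C:6](C)=[C:3]=O`, has a methoxy group and a methyl group on C6, and C6 is doubly bonded to C3, which holds the remaining oxygen.

The new bonds are C6-C1 and C3-O7. C6-C3 drops to a single bond, and C1-O7 drops to a single bond. The product `CO[C@@]1(C)C(=O)O/C1=C(/C)C(C)C` has a ring of four atoms. The step drawn here, read from left to right, is a [2+2] cycloaddition of two ketenes to a 4-alkylidene beta-lactone (the diketene type).

How high is the barrier of this step, and what becomes of that figure when the kind of energy, the level or the medium is changed? A starting convention comes first: the level is ωB97M-V/def2-TZVP//B3LYP-D3(BJ)/def2-SVP in the gas phase and the energies are given in electronic energy, unless something else is named; a barrier is counted from the separated molecules. For this saddle point the calculation finds a barrier in electronic energy above the separated molecules at ωB97M-V/def2-TZVP//B3LYP-D3(BJ)/def2-SVP in the gas phase that comes to 16.3 kcal/mol.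

What does zero-point energy do to that figure? With it counted, the step has a barrier in electronic energy with zero-point energy above the separated molecules at ωB97M-V/def2-TZVP//B3LYP-D3(BJ)/def2-SVP in the gas phase that comes to 17.4 kcal/mol.

And the enthalpy? Here the step shows a barrier in enthalpy above the separated molecules at ωB97M-V/def2-TZVP//B3LYP-D3(BJ)/def2-SVP in the gas phase that comes to 16.8 kcal/mol.

What is the free energy of activation, and how high does it stand? It is the gap between the saddle point and the starting molecules, each taken at the same temperature and standard state, and it is the quantity that enters a rate constant. The harmonic treatment yields a barrier in free energy (harmonic, 1 atm) above the separated molecules at ωB97M-V/def2-TZVP//B3LYP-D3(BJ)/def2-SVP in the gas phase that comes to 31.0 kcal/mol. The same comparison can also be made at the level of the geometries, where going from electronic energy to free energy (harmonic, 1 atm) at B3LYP-D3(BJ)/def2-SVP in the gas phase raises the barrier, counted from the separated molecules, by 14.7 kcal/mol.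

How much hangs on the low modes? Treated after Grimme, they yield a barrier in free energy (low modes after Grimme, 1 atm) above the separated molecules at ωB97M-V/def2-TZVP//B3LYP-D3(BJ)/def2-SVP in the gas phase that comes to 31.5 kcal/mol.

What does the standard state do? A change of standard state brings a barrier in free energy (harmonic, 1 M) above the separated molecules at ωB97M-V/def2-TZVP//B3LYP-D3(BJ)/def2-SVP in the gas phase that comes to 29.1 kcal/mol. The low-mode treatment on that same standard state brings a barrier in free energy (low modes after Grimme, 1 M) above the separated molecules at ωB97M-V/def2-TZVP//B3LYP-D3(BJ)/def2-SVP in the gas phase that comes to 29.7 kcal/mol.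

What do other levels make of the same geometries? With the saddle point and the minima on both sides kept as optimised at B3LYP-D3(BJ)/def2-SVP, the barrier in electronic energy above the separated molecules in the gas phase comes to 13.0 kcal/mol at B3LYP-D3(BJ)/def2-SVP, 19.3 kcal/mol at B3LYP/6-31G(d), 17.6 kcal/mol at ωB97X-D/6-311+G(d,p) and 16.3 kcal/mol at ωB97M-V/def2-TZVP.

How does each of two of these stand against the level of the geometries? Taken one at a time, in electronic energy in the gas phase, the change from B3LYP-D3(BJ)/def2-SVP to B3LYP/6-31G(d)//B3LYP-D3(BJ)/def2-SVP raises the barrier, counted from the separated molecules, by 6.4 kcal/mol. Likewise, in electronic energy in the gas phase, the change from B3LYP-D3(BJ)/def2-SVP to ωB97X-D/6-311+G(d,p)//B3LYP-D3(BJ)/def2-SVP raises the barrier, counted from the separated molecules, by 4.6 kcal/mol.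

Does a continuum medium move the figure? For toluene, going from the gas phase to a conductor-like polarizable continuum model of toluene at B3LYP-D3(BJ)/def2-SVP, in electronic energy, moves the barrier, counted from the separated molecules, by 0.3 kcal/mol, which counts as about the same. The second model of that solvent gives this result: going from the gas phase to the SMD (solvation model based on density) continuum model of toluene at B3LYP-D3(BJ)/def2-SVP, in electronic energy, moves the barrier, counted from the separated molecules, by 0.9 kcal/mol, which counts as about the same. For acetonitrile, going from the gas phase to a conductor-like polarizable continuum model of acetonitrile at B3LYP-D3(BJ)/def2-SVP, in electronic energy, moves the barrier, counted from the separated molecules, by 0.4 kcal/mol, which counts as about the same. Its second model completes the set: going from the gas phase to the SMD (solvation model based on density) continuum model of acetonitrile at B3LYP-D3(BJ)/def2-SVP, in electronic energy, moves the barrier, counted from the separated molecules, by 0.5 kcal/mol, which counts as about the same.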